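Student: What happens in `[F:6][C:1][F:3].CC(C)(c1cccc(Cl)c1)[C:2]#[CH:8]>>CC(C)(c1cccc(Cl)c1)[C:2]1=[CH:8][C@@:1]1([F:6])[F:3]`, and how close can someone come to the barrier and the transition state from the structures alone?

Tutor: On seeing the two structures, the forecaster thought that the carbene carbon C1 would add across the triple bond and close a ring. Let us first read the drawing slowly, and then go back to that reasoning. As drawn, from left to right, this step is an addition of a singlet carbene to an alkyne (a cyclopropene forms). Partner A is `[F:6][C:1][F:3]`, which bears C1, F3 and F6, and partner B is `[CH:8]#[C:2]C(C)(C)c1cccc(Cl)c1`, which bears C2 and C8. On the left stands a carbon with two fluorine atoms and no other neighbour. Beside it stands a terminal alkyne. C8 is the end that carries the hydrogen. C2 carries a quaternary carbon, and that carbon bears two methyl groups and a chlorophenyl ring. The two bonds that form are C1-C8 and C1-C2. On the right, C8 and C2 are joined by a double bond. The drawn product has a three-membered ring.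

Now the reasoning from the structures. The forecaster reasoned that the fluorine lone pairs would stabilize the empty orbital of the carbene and make it a tame electrophile. The forecaster argued that such a carbene should still face a real barrier. A triple bond was thought to be a somewhat poorer partner for it than a double bond. The forecaster counted that barrier from the weakly bound complex of the two partners and guessed a figure for it.

The two lengths came from a look at each end of the alkyne. The forecaster reasoned that positive charge developing on C2 would be eased by the quaternary carbon next to it. The terminal carbon C8 was thought to be the site that the carbene could approach most closely. C1-C8 should therefore be the shorter forming bond, and C1-C2 should be the longer one. The forecaster reasoned that a carbene so stabilized would reach an early transition state, but that reason is mistaken, since stabilizing a carbene tends to make the transition state later. In the forecaster's view, both new bonds should still be long there.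

With that in mind, we can open the calculation and begin with the energies. Barriers are counted from the complex of the two partners; unless something else is named they are given in electronic energy, in the gas phase, at B3LYP-D3(BJ)/def2-TZVP//B3LYP-D3(BJ)/def2-SVP. The path runs in one stage. The step as a whole comes with a -47.9 kcal/mol reaction energy in electronic energy between the minima at the two ends of the path at B3LYP-D3(BJ)/def2-TZVP//B3LYP-D3(BJ)/def2-SVP in the gas phase. For the height of the pass, a student should see several methods side by side. Keeping the structures of the saddle point and of the minima on both sides as B3LYP-D3(BJ)/def2-SVP gave them, the barrier in electronic energy above the complex of the two partners in the gas phase is 10.0 kcal/mol at B3LYP-D3(BJ)/def2-SVP, 11.5 kcal/mol at B3LYP/6-31G(d), 8.6 kcal/mol at PBE0-D3(BJ)/def2-TZVP, 13.1 kcal/mol at ωB97X-D/6-311+G(d,p) and 10.8 kcal/mol at B3LYP-D3(BJ)/def2-TZVP. The blind forecast of 11.0 kcal/mol for the barrier in electronic energy above the complex of the two partners at B3LYP-D3(BJ)/def2-TZVP//B3LYP-D3(BJ)/def2-SVP in the gas phase came out 0.2 kcal/mol too high, which counts as a hit.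

Next we can look at the geometry of the saddle point. The optimised structure has C1-C8 measuring 2.50 Å at the transition state. The forecast of 2.25 Å for C1-C8 came out 0.25 Å too short. The same structure has C1-C2 measuring 1.97 Å. The forecast of 2.65 Å for C1-C2 came out 0.68 Å too long. Set side by side, C1-C2 at the transition state, 1.97 Å, is shorter than C1-C8, 2.50 Å. For comparison, the finished ring has C1-C8 measuring 1.45 Å at the product end of the path and C1-C2 measuring 1.45 Å.

What does each partner pay to reach that geometry? The electronic distortion energy of partner B at B3LYP-D3(BJ)/def2-SVP in the gas phase, 7.8 kcal/mol, is larger than that of partner A, 0.7 kcal/mol. Against this stands an electronic interaction energy of -2.7 kcal/mol between the two distorted partners at the transition state at B3LYP-D3(BJ)/def2-SVP in the gas phase. Among the frontier orbitals, the gap from the HOMO of partner A to the LUMO of partner B at B3LYP-D3(BJ)/def2-SVP, 7.7 eV, is larger than the gap from the HOMO of partner B to the LUMO of partner A at B3LYP-D3(BJ)/def2-SVP, 4.3 eV.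

That leaves the electrons and the bonds. The charges are IAO charges and the bond orders are of Wiberg's kind, in the IAO basis, at B3LYP-D3(BJ)/def2-SVP. Between the partners, partner A has taken up 0.12 e of charge at the transition state, and partner B has given up 0.12 e of charge at the transition state. The alkyne link shows a C8-C2 bond order of 2.48 at the transition state. The two new contacts show a C1-C8 bond order of 0.35 and a C1-C2 bond order of 0.40.

How far have those two bonds come? C1-C8 stands at 33% of its change in bond order, and C1-C2 stands at 39% of its change in bond order. The two forming bonds have made 36% of their change in bond order on average. The blind forecast that the transition state would be early holds: the transition state is early.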